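The forecaster could see the two structures, the bonds that change, the level and the medium, and it could see no number of the calculation. A sceptic starts from the same place and asks what those structures alone can settle. The reaction as drawn is `c1ccc([C:2]#[N+:7][S-:9])cc1.C[Si](C)(C)[C:4]#[CH:6]>>C[Si](C)(C)[c:4]1[c:2](-c2ccccc2)[n:7][s:9][cH:6]1`. As drawn, from left to right, this step is a 1,3-dipolar cycloaddition of a nitrile sulfide to an alkyne. Partner A is `[S-:9][N+:7]#[C:2]c1ccccc1`, which bears C2, N7 and S9, and partner B is `[CH:6]#[C:4][Si](C)(C)C`, which bears C4 and C6.

What can be read off the drawing? Two bonds form, C2-C4 and S9-C6. Partner A brings a phenyl group on C2, and partner B brings a trimethylsilyl group on C4 and a hydrogen on C6. The product has a five-membered ring that holds one sulfur, one nitrogen and three carbons. No bond is drawn as breaking. The drawing does not say how high the barrier is, how long the two new bonds are at the saddle point, or where along the path that saddle point stands. Those are the things to be known.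

The forecaster reasoned that partner A should react as a weakly bound dipole and that the barrier should be low. The forecaster thought of C2 as a small electrophilic carbon and expected a tight contact to the alkyne carbon C4. The forecaster reasoned that the large, soft sulfur should have a long equilibrium bond, and it expected S9-C6 to stay the longer contact. The forecaster reasoned that with no bond breaking the step should release much energy, and it concluded that the transition state should be early with both new bonds still long.

Is there a saddle point between the two sides, and what does it look like? The calculation locates one with a single imaginary frequency of 335i cm-1, and the path runs in one stage. What moves in that mode? C2-C4 makes up 71% of the stretching of the two forming bonds in the imaginary mode, and S9-C6 makes up 29% of the stretching of the two forming bonds in the imaginary mode.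

The first thing to pin down is the distance across each forming bond. The optimised structure has C2-C4 at 2.37 Å at the transition state, and the forecast of 2.25 Å for C2-C4 was 0.12 Å too short, which counts as a hit. For sulfur, the saddle point holds S9-C6 at 2.65 Å. The forecast of 2.55 Å for S9-C6 was 0.10 Å too short, which counts as a hit. How do such distances compare with finished bonds? The finished ring has C2-C4 at 1.45 Å at the product end of the path and S9-C6 at 1.72 Å.

What do the electrons say? A second measure is needed here: bond orders are Wiberg bond orders in the IAO basis and charges are IAO charges, at B3LYP-D3(BJ)/def2-SVP. Set side by side, the bond order of C2-C4 at the transition state, 0.22, and that of S9-C6, 0.26, are about the same. What of the bonds that must give up order? The same structure has C2-N7 with a bond order of 2.19 at the transition state and C4-C6 with a bond order of 2.62. How far is that along the whole change? C2-C4 stands at 18% of its change in bond order, and S9-C6 stands at 20% of its change in bond order. On average the two forming bonds stand at 19% of their change in bond order. Is one bond running on from the other? S9-C6 and C2-C4 are about equally far along at the transition state, with a synchronicity of 0.94 at the transition state. As to the position along the path, the blind forecast that the transition state would be early holds: the saddle point is early.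

Only now does energy come in, and its terms must be fixed: here the level is ωB97M-V/def2-TZVP//B3LYP-D3(BJ)/def2-SVP in the gas phase, energies are told in electronic energy and a barrier is measured from the separated molecules, save where something else is named. What does it take to bring the partners into that shape? The saddle point demands 13.1 kcal/mol of electronic energy to distort partner A into its transition-state shape at B3LYP-D3(BJ)/def2-SVP in the gas phase. Partner B asks for 10.1 kcal/mol of electronic energy to distort partner B into its transition-state shape at B3LYP-D3(BJ)/def2-SVP in the gas phase. What do the two distorted partners return? Their contact brings an electronic interaction energy of -16.9 kcal/mol between the two distorted partners at the transition state at B3LYP-D3(BJ)/def2-SVP in the gas phase. How much energy separates the two ends of the step? Between the two sides stands a -79.1 kcal/mol reaction energy between the separate, relaxed molecules of the two sides, in electronic energy at ωB97M-V/def2-TZVP//B3LYP-D3(BJ)/def2-SVP in the gas phase.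

That leaves the height of the pass. A first figure is a barrier of 6.2 kcal/mol above the separated molecules, in electronic energy at B3LYP-D3(BJ)/def2-SVP in the gas phase. The last figure to ask for is a barrier of 9.9 kcal/mol above the separated molecules, in electronic energy at ωB97M-V/def2-TZVP//B3LYP-D3(BJ)/def2-SVP in the gas phase, and the blind forecast of 12.0 kcal/mol for the barrier in electronic energy above the separated molecules at ωB97M-V/def2-TZVP//B3LYP-D3(BJ)/def2-SVP in the gas phase was 2.1 kcal/mol too high.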